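Which bonds change when the copper complex of bipyridine meets this iodopyridine? Here is the step, with the labelled atoms that take part: `Cc1ccc(C#Cc2cnc[c:1]([I:2])c2)nc1.[Cu:4]<-1([N:3]2CCCC2=O)<-[n]2ccccc2-c2[n]1cccc2>>[Cu:4]<-1(<-[n]2ccccc2-c2cccc[n]12)([I:2])([N:3]1C(=O)CCC1)[c:1]1cc(cnc1)C#Cc1ncc(cc1)C`.

In the drawing Cu4-C1 and Cu4-I2 form, and C1-I2 breaks. What happens here is the cleavage of an aryl-halogen bond at a neutral copper complex, an oxidative addition. The carbon C1 carries I2 on a pyridine ring whose nitrogen stands meta to C1, and the same ring holds, also meta to C1, an alkyne that ends in a methylpyridine. Structures and energies were taken from the neural network potential OrbMol v2. At the start Cu4 carries bipyridine and a deprotonated pyrrolidinone. At the start the two drawn molecules make up a single complex. At the start the aryl halide lies beside the complex and is not bound to Cu4, so the barrier holds its whole approach. The complex was treated as a singlet throughout.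

The forecaster saw the structures, the type of step, the method and a remark on the start, but no number. The forecaster reasoned that the anionic nitrogen N3 made Cu4 electron-rich and helped push density from Cu4 into the antibonding orbital of C1-I2, while the bipyridine took up some of the charge and steadied the crowded product. It judged that the ring nitrogen and the electron-withdrawing alkynyl group made C1 more electrophilic, which should ease the step compared with plain iodobenzene. Against this, it reasoned that copper held its filled d shell tightly and that the congested product gave up the compact shape of the start, which together kept the barrier substantial. It expected dispersion in the bound starting minimum to add a little to the barrier, with nothing around the complex to steady the charge separation at the transition state. It judged the step uphill, as the new Cu4-C1 and Cu4-I2 bonds only partly repaid the broken C1-I2 bond. It expected a fairly late saddle point for such an uphill step, with Cu4-C1 almost formed and C1-I2 well stretched.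

Turn now to what the calculation found. OrbMol v2 approximates ωB97M-V/def2-TZVPD, and a small network trained at this level on similar steps corrected its electronic energies. Take the energies first. The measure is gas-phase electronic energy, from the first minimum. The path climbs to a saddle point 24.2 kcal/mol above the start. Only one starting conformer and arrangement of the partners was followed. On the barrier the forecaster named 25.0 kcal/mol, which is 0.8 kcal/mol too high. The end lies 19.3 kcal/mol above the start, which leaves a return barrier of 4.9 kcal/mol. The guess of 10.0 kcal/mol for end minus start was 9.3 kcal/mol too low.

Now follow the bonds you asked about, starting with the one that breaks. In the starting form C1-I2 is 2.08 Å, at the top of the barrier 2.42 Å, in the final form 3.02 Å. The forecast of 2.42 Å for C1-I2 at the transition state met the computed value. Then come the contacts around the metal. Cu4-C1 runs from 2.06 Å at the top of the barrier to 1.90 Å in the final form. For Cu4-C1 at the saddle point the guess stood at 2.02 Å, 0.04 Å too short. Cu4-I2 is 2.53 Å at the top of the barrier and 2.48 Å in the final form. Cu4-N3 moves from 1.98 Å at the top of the barrier to 1.90 Å in the final form. Last come the angles at the copper centre. The angle C1-Cu4-I2 passes from 63° at the top of the barrier to 86° in the final form, and at the top of the barrier the angle N3-Cu4-C1 is 94°, in the final form 86°. At the end of this step one nitrogen of the chelating ligand is held only loosely by copper.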